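Look at what sits on the reacting atoms in `C[C:7]1=[N+:5]([O-:3])CCC1.c1cc(C[C:4]#[CH:2])co1>>C[C@@:7]12CCC[N:5]1[O:3][CH:2]=[C:4]2Cc1ccoc1`. C7 carries a methyl group and belongs to a ring of five atoms, and its double bond runs to N5, which bears the positive charge and holds O3 with the negative charge. On the other partner, C4 carries the furylmethyl group, and C2 at the end of the triple bond carries a hydrogen. Which bonds must change? C7-C4 forms and O3-C2 forms, C7-N5 drops to a single bond, and the triple bond between C4 and C2 is left as a double bond.

The step drawn here, read from left to right, is a 1,3-dipolar cycloaddition of a nitrone to an alkyne.

So how high should the barrier be, judging from these structures alone? The forecaster reasoned that joining C7 to C4 would force two substituted carbons together and raise the barrier. The forecaster judged this orientation to be the less favoured one. The forecaster thought that the furylmethyl group would do little to polarize the triple bond. The forecaster expected a barrier above that of a simple nitrone with an activated partner.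

And the energy of the whole step? The forecaster expected the step to give off a great deal of energy. The forecaster reasoned that two new sigma bonds should more than repay the pi bonds given up. The forecaster expected part of that gain to be lost in the fused rings and in the weak nitrogen-oxygen bond.

Now let the calculation speak. Energies are given in electronic energy at ωB97M-V/def2-TZVP//B3LYP-D3(BJ)/def2-SVP in the gas phase and a barrier is counted from the separated molecules, unless something else is named. For this saddle point you get a barrier of 13.7 kcal/mol at ωB97M-V/def2-TZVP//B3LYP-D3(BJ)/def2-SVP in the gas phase, in electronic energy, above the separated molecules. The blind forecast of 21.0 kcal/mol for the barrier in electronic energy above the separated molecules at ωB97M-V/def2-TZVP//B3LYP-D3(BJ)/def2-SVP in the gas phase was 7.3 kcal/mol too high.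

What happens if you keep the geometries and swap the method? Keeping the structures of the saddle point and of the minima on both sides as B3LYP-D3(BJ)/def2-SVP gave them, the barrier in electronic energy above the separated molecules in the gas phase is 8.9 kcal/mol at B3LYP-D3(BJ)/def2-SVP, 8.2 kcal/mol at B3LYP-D3(BJ)/6-31G(d), 14.4 kcal/mol at B3LYP-D3(BJ)/def2-TZVP and 13.7 kcal/mol at ωB97M-V/def2-TZVP. Now compare two of these with the starting point. In electronic energy in the gas phase, the change from B3LYP-D3(BJ)/def2-SVP to B3LYP-D3(BJ)/6-31G(d)//B3LYP-D3(BJ)/def2-SVP moves the barrier, counted from the separated molecules, by 0.7 kcal/mol: the two values count as about the same. Next, in electronic energy in the gas phase, the change from B3LYP-D3(BJ)/def2-SVP to B3LYP-D3(BJ)/def2-TZVP//B3LYP-D3(BJ)/def2-SVP raises the barrier, counted from the separated molecules, by 5.5 kcal/mol.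

What does a continuum solvent do to the barrier? Going from the gas phase to a conductor-like polarizable continuum model of acetonitrile at B3LYP-D3(BJ)/def2-SVP, in electronic energy, raises the barrier, counted from the separated molecules, by 4.6 kcal/mol. Next comes a second model: going from the gas phase to the SMD (solvation model based on density) continuum model of acetonitrile at B3LYP-D3(BJ)/def2-SVP, in electronic energy, raises the barrier, counted from the separated molecules, by 4.6 kcal/mol. Two further models complete the set: going from the gas phase to a conductor-like polarizable continuum model of toluene at B3LYP-D3(BJ)/def2-SVP, in electronic energy, raises the barrier, counted from the separated molecules, by 2.5 kcal/mol, and going from the gas phase to the SMD (solvation model based on density) continuum model of toluene at B3LYP-D3(BJ)/def2-SVP, in electronic energy, raises the barrier, counted from the separated molecules, by 3.4 kcal/mol.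

Where does the step lead? The path ends with a -34.2 kcal/mol reaction energy at B3LYP-D3(BJ)/def2-SVP in the gas phase, in electronic energy, between the minima at the two ends of the path. The same minima have a -37.5 kcal/mol reaction energy at ωB97M-V/def2-TZVP//B3LYP-D3(BJ)/def2-SVP in the gas phase, in electronic energy, between the minima at the two ends of the path. The step has a -47.2 kcal/mol reaction energy at ωB97M-V/def2-TZVP//B3LYP-D3(BJ)/def2-SVP in the gas phase, in electronic energy, between the separate, relaxed molecules of the two sides. The blind forecast of -38.0 kcal/mol for the reaction energy in electronic energy between the separate, relaxed molecules of the two sides at ωB97M-V/def2-TZVP//B3LYP-D3(BJ)/def2-SVP in the gas phase was 9.2 kcal/mol too high.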